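Between `c1ccc([C:6]#[N+:2][S-:9])cc1` and `C[C:3](C)=[CH2:8]`, two bonds have to be made, each joining one of the carbons C3 and C8 to one end of the chain C6, N2, S9. C8-C3 drops to a single bond in the same step. C6-N2 is drawn triple in the starting molecule and double in the ring that results. Every pair of atoms bonded at the start stays bonded, and the new bonds come on top of them. The positive formal charge on N2 and the negative one on S9 are gone from the drawn products, where S9 has two ring neighbours. C6 keeps its phenyl group throughout. The two carbons of the other molecule differ: C3 carries two methyl groups, and C8 is a methylene end with two hydrogens. This difference gives a fork: each carbon can meet each end of the chain, and two pairings result.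

In the substituted carbon at sulfur path, C6-C8 and S9-C3 form, as drawn in `c1ccc([C:6]#[N+:2][S-:9])cc1.C[C:3](C)=[CH2:8]>>C[C:3]1(C)[S:9][N:2]=[C:6](c2ccccc2)[CH2:8]1`. The product `C[C:3]1(C)[CH2:8][C:6](c2ccccc2)=[N:2][S:9]1` has C3, with its two methyl groups, bonded directly to S9, and the methylene carbon C8 stands between C3 and C6. In the substituted carbon at carbon path, C6-C3 and S9-C8 form, as drawn in `c1ccc([C:6]#[N+:2][S-:9])cc1.C[C:3](C)=[CH2:8]>>C[C:3]1(C)[C:6](c2ccccc2)=[N:2][S:9][CH2:8]1`. The product `C[C:3]1(C)[CH2:8][S:9][N:2]=[C:6]1c1ccccc1` has C3 bonded directly to C6, and the methylene carbon C8 stands between C3 and S9. Each path makes one carbon-carbon bond and one carbon-sulfur bond, and each product contains a five-membered ring of three carbons, one nitrogen and one sulfur.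

Several questions are open at this fork. How far have the two new bonds come at each transition state? How high does each barrier stand? What separates one saddle point from the other?

Bond orders are Wiberg bond orders in the IAO basis, at B3LYP-D3(BJ)/def2-SVP. Now trace the pairing of C3 with S9 to its saddle point. The optimised structure there has 2.23 Å for C6-C8 and 2.86 Å for S9-C3 at the transition state of the substituted carbon at sulfur path. How much of the bond order has arrived at this point? The two forming bonds have made 26% of their change in bond order on average. Now trace the pairing of C3 with C6. Its optimised structure has 2.29 Å for C6-C3 and 2.60 Å for S9-C8 at the transition state of the substituted carbon at carbon path. The same question applies to this saddle point. The two forming bonds have made 31% of their change in bond order on average.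

Both paths start from the same two molecules, which gives the barriers one common starting point. The setting, unless another is named: electronic energy, ωB97M-V/def2-TZVP//B3LYP-D3(BJ)/def2-SVP, the gas phase, with a barrier measured from the separated molecules. For the two saddle points, going from the substituted carbon at carbon path to the substituted carbon at sulfur path lowers the barrier in electronic energy above the separated molecules at ωB97M-V/def2-TZVP//B3LYP-D3(BJ)/def2-SVP in the gas phase by 2.3 kcal/mol, from 13.7 kcal/mol to 11.4 kcal/mol. The substituted carbon at sulfur path is favoured over the substituted carbon at carbon path, of the paths computed.

The rings of the two products differ in the placing of S9 and C3, and the next question concerns the products. How do the reaction energies compare? The reaction energy in electronic energy between the separate, relaxed molecules of the two sides at ωB97M-V/def2-TZVP//B3LYP-D3(BJ)/def2-SVP in the gas phase on the substituted carbon at carbon path, -47.3 kcal/mol, is higher than that on the substituted carbon at sulfur path, -50.9 kcal/mol.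

What separates the two transition states? One measure is how evenly the two forming bonds advance. The synchronicity at the transition state of the substituted carbon at carbon path, 0.95, is larger than that at the transition state of the substituted carbon at sulfur path, 0.87. On the path that joins C3 to C6, the two forming bonds can be asked about directly. At the transition state of the substituted carbon at carbon path, S9-C8 and C6-C3 are about equally far along. Where does each saddle point stand between the starting molecules and the product? The transition state is early in both paths. How far does the gap hang on the method? The barrier in electronic energy above the separated molecules at B3LYP-D3(BJ)/def2-SVP in the gas phase on the substituted carbon at sulfur path, 6.3 kcal/mol, is lower than that on the substituted carbon at carbon path, 9.9 kcal/mol.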